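`[CH:4]#[N+:8][O-:5].CC(=O)O[C:3]1=[CH:2]CCCC1`

What does exchanging the acetoxy group on C3 for an acetyl group do to the addition of `[CH:4]#[N+:8][O-:5]` across the ring double bond of a cyclohexene?

In `CC(=O)O[C:3]1=[CH:2]CCCC1` the acetoxy group is attached to C3 through its oxygen atom, and in `CC(=O)[C:3]1=[CH:2]CCCC1` the acetyl group is attached to C3 through its carbonyl carbon. C2 and C3 are the two ends of the ring double bond, and C2 bears a hydrogen atom in both members. C4-C2 and O5-C3 form, and the reacting atoms make a ring of five atoms at the transition state. The group that varies therefore stands directly on an atom that gains a bond.

The forecaster reasoned that the acetoxy oxygen would donate its lone pair into the double bond, but that the ester carbonyl would damp this donation. It reasoned that the acetyl group would strongly lower the empty orbital of the double bond, and that this acceptor activation would be the more effective of the two. The forecaster concluded that the acetyl member should have the lower barrier, and it guessed a figure for the gap.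

The level is ωB97M-V/def2-TZVP//B3LYP-D3(BJ)/def2-SVP in the gas phase and the energies are given in electronic energy, unless something else is named; a barrier is counted from the separated molecules. The blind forecast that the acetyl member would have the lower barrier holds: the barrier in electronic energy above the separated molecules at ωB97M-V/def2-TZVP//B3LYP-D3(BJ)/def2-SVP in the gas phase for the acetyl member, 14.5 kcal/mol, is lower than that for the acetoxy member, 16.9 kcal/mol. As for the size of the gap, the blind forecast of 2.0 kcal/mol for the gap by which the acetyl member would lie below the other, both barriers taken in electronic energy above the separated molecules at ωB97M-V/def2-TZVP//B3LYP-D3(BJ)/def2-SVP in the gas phase, came out 0.4 kcal/mol too small, which counts as a hit. Set side by side, the barrier in electronic energy above the separated molecules at ωB97M-V/def2-TZVP//B3LYP-D3(BJ)/def2-SVP in the gas phase of the acetyl member lies 2.4 kcal/mol below that of the acetoxy member.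

Now the two transition states. By bond order is meant the Wiberg bond order in the IAO basis, at B3LYP-D3(BJ)/def2-SVP. The varied group stands on C3. The bond to ask about is O5-C3. The acetoxy member has O5-C3 measuring 2.43 Å at the transition state of the acetoxy member, and the acetyl member has O5-C3 measuring 2.46 Å at the transition state of the acetyl member. Turning to C4-C2, the two members are about the same in the C4-C2 distance, the share of its change in bond order that C4-C2 has made and the share of its change in bond order that O5-C3 has made, all at the transition state. Within the acetyl member, at the transition state of the acetyl member, C4-C2 is further along than O5-C3. On the position along the path, the transition state is early in both members.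

The step ends at `CC(=O)O[C@@]12CCCC[C@@H]1C=NO2` and `CC(=O)[C@@]12CCCC[C@@H]1C=NO2`, and the reaction energy in electronic energy between the separate, relaxed molecules of the two sides at ωB97M-V/def2-TZVP//B3LYP-D3(BJ)/def2-SVP in the gas phase for the acetoxy member, -54.1 kcal/mol, is lower than that for the acetyl member, -47.6 kcal/mol. The energies of the geometry calculation itself complete the answer, and the barrier in electronic energy above the separated molecules at B3LYP-D3(BJ)/def2-SVP in the gas phase for the acetyl member, 9.3 kcal/mol, is lower than that for the acetoxy member, 11.4 kcal/mol.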